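I read the bonds off `C[C@H:9]1[CH2:6][C:7](C2CC2)=[N:4]1>>C/[CH:9]=[N:4]/[C:7](C1CC1)=[CH2:6]`. C6-C9 has to break. C6-C7 rises to a double bond. N4-C9 rises to a double bond. C7-N4 drops to a single bond. That is my whole list: one bond lost and three changes of order.

Now the atoms. The ring on the left has four atoms: N4, C7, C6 and C9. N4 is double-bonded to C7 and single-bonded to C9. C6 is the ring's methylene carbon, bonded to C7 and C9. C9 bears the methyl group and one hydrogen, and it is the one stereocentre drawn. C7 bears the cyclopropyl group. On the right the four-membered ring is gone. The open chain runs C9, N4, C7, C6. C9 keeps its methyl group, C7 keeps its cyclopropyl group, and C6 is a methylene end. The cyclopropyl ring stays whole on both sides.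

The step drawn here, read from left to right, is a four-electron ring opening of a 1-azetine.

I need energies now. The level is B3LYP-D3(BJ)/def2-SVP in the gas phase and the energies are given in electronic energy, unless something else is named; a barrier is counted from the minimum at the reactant end of the path. I also need a measure for the bonds. The bond orders are of Wiberg's kind, in the IAO basis.

I start with C6-C9, the bond that has to break. I keep its two atoms in view: C6 and C9. 3% into the stretch of the path in which the bonds change, the electronic energy at B3LYP-D3(BJ)/def2-SVP in the gas phase stands at 14.3 kcal/mol above the minimum at the reactant end of the path; C6-C9 is 1.75 Å long (bond order 0.92).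

How high is the top of the path? The climb comes out as a barrier in electronic energy above the minimum at the reactant end of the path at B3LYP-D3(BJ)/def2-SVP in the gas phase that comes to 31.9 kcal/mol. Beside it stands a barrier in electronic energy above the minimum at the reactant end of the path at ωB97M-V/def2-TZVP//B3LYP-D3(BJ)/def2-SVP in the gas phase that comes to 34.7 kcal/mol.

Where does the transition state lie? The transition state lies at 39% of the stretch of the path in which the bonds change, and judged by how far the bond changes have come, the transition state is central. And C6-C9 at the transition state? 39% into the stretch of the path in which the bonds change, the electronic energy at B3LYP-D3(BJ)/def2-SVP in the gas phase stands at 31.9 kcal/mol above the minimum at the reactant end of the path; C6-C9 is 2.11 Å long (bond order 0.58).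

How many stages does the path have? The path has a single stage.

How far along does C6-C9 make its change? C6-C9 reaches half of its change at 42% of the stretch of the path in which the bonds change.

I go on along the path and read C6-C9 once more. 98% into the stretch of the path in which the bonds change, the electronic energy at B3LYP-D3(BJ)/def2-SVP in the gas phase stands at 10.0 kcal/mol above the minimum at the reactant end of the path; C6-C9 is 2.59 Å long (bond order 0.11).

The point at 98% of that stretch is not the path's end: its energy stands 16.1 kcal/mol above the minimum at the product end of the path. Overall I have a -6.1 kcal/mol reaction energy in electronic energy between the minima at the two ends of the path at B3LYP-D3(BJ)/def2-SVP in the gas phase.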